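The reactant is a five-membered ring of two carbons, two nitrogens and one oxygen, with a methyl group on one ring carbon and a hydrogen on the other. In the product that hydrogen stands on the neighbouring ring nitrogen, the carbon is drawn with a negative formal charge and the adjacent oxygen with a positive one. The labelled reaction is `Cc1no[cH:2][n:3]1>>Cc1n[o+][c-:2][nH:3]1`: C2-H2 breaks and N3-H2 forms.

The Wiberg bond orders (IAO basis, at B3LYP-D3(BJ)/def2-SVP) of the bonds that change, each at the reactant end of the path, at the transition state and at the product end: N3-H2 0.01, 0.41, 0.89; C2-H2 0.92, 0.46, 0.00. C2 and N3 are directly bonded ring neighbours, and H2 passes from one to the other; in the calculation, none of the bonds that form or break is clearly ahead at the transition state: each has gone through 45% to 50% of its change in bond order. A synchronicity of 1 would mean that the bonds that form or break (N3-H2 and C2-H2) have all gone through the same share of their change in bond order at the transition state; it is 0.95. N3-H2 makes up 64% of the stretching of the two forming and breaking bonds in the transition state's imaginary mode (1692i cm-1): the largest share.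

The IAO charges on the named atoms, at B3LYP-D3(BJ)/def2-SVP, in e, again at the reactant end of the path, the transition state and the product end: C2 0.19, 0.01, -0.02; H2 0.18, 0.30, 0.29; N3 -0.34, -0.33, -0.24. C2 is the ring carbon that sits between the oxygen and N3 and carries the formal negative charge of the drawn product; the computed charges show that on the way to the transition state C2 has become more negative by 0.18 e: the largest such shift among the named atoms. H2 is the only substituent on that carbon in the reactant and the only substituent on N3 in the product, and the largest shift toward positive charge among the named atoms on the way to the transition state is H2's: 0.12 e. For this transfer of the ring hydrogen from carbon to nitrogen the calculation gives a barrier in electronic energy above the minimum at the reactant end of the path at ωB97M-V/def2-TZVP//B3LYP-D3(BJ)/def2-SVP in the gas phase that comes to 75.7 kcal/mol.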